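How high is the barrier for this step, and how far have the changing bonds stretched at its transition state?

Faced with `N(C1CCN(Cc2c(cc(Cl)cc2)F)CC1)([C:7](=[O:4])[O:9][C:2]([CH3:3])(C)C)C1CCCCC1>>C[C:2](=[CH2:3])C.[OH:4][C:7](N(C1CCCCC1)C1CCN(Cc2ccc(cc2F)Cl)CC1)=[O:9]`, the forecaster thought of one cyclic step with no intermediate. In kind, the step is a loss of isobutene from a tert-butyl carbamate.

Let us read the drawing together before going on with that reasoning. In the reactant, C2 carries C3, two other methyl groups and O9. H3 sits on C3. O9 is joined to C7, and C7 bears the doubly bonded O4 and the nitrogen that holds the cyclohexyl and piperidine rings. In the products, C2 and C3 share the double bond of isobutene, and the former H3 sits on O4 of the carbamic acid. So O4-H3 forms, and C2-O9 and C3-H3 break. C7-O4 drops to a single bond, O9-C7 rises to a double bond, and C2-C3 turns into a double bond.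

Now back to the forecaster's thinking. The forecaster reasoned that C2-O9 would stretch well ahead of the proton transfer. The forecaster expected strong cation character at C2, since its two methyl groups should stabilize that charge. It pictured a structure close to an ion pair, with C2-O9 very elongated. The hydrogen should sit roughly centrally between C3 and O4, leaning slightly towards O4. The forecaster reasoned that a strongly basic O4 would pull H3 from C3, but the carbonyl oxygen of a neutral carbamate is in fact a weak base, not a strong one. For the energy, the forecaster assumed that gas-phase eliminations of this type would need high temperatures. It reasoned that those temperatures would point to a free-energy barrier. The forecaster judged that an electronic energy should sit somewhat above that figure, because it would lack the zero-point softening from the lost carbon-hydrogen stretch.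

Now we can turn to the calculation. The origin of the structures and energies is a neural network potential named OrbMol v2. The potential aims to copy ωB97M-V/def2-TZVPD. Every electronic energy includes a correction from a small network trained on like steps at the potential's target DFT level. The scale is gas-phase electronic energy, from the path's first minimum.

So, how high is the climb? The calculation puts this step at a barrier of 43.4 kcal/mol. The blind forecast of 40.0 kcal/mol for the barrier was 3.4 kcal/mol too low. The same step comes with an 11.0 kcal/mol reaction energy, between the minima at either end, the products staying together as one complex. The barrier is that of a single initial conformer.

Next, the geometry, one bond at a time. Take the bond between C3 and H3 to begin with. The reactant has a C3-H3 separation of 1.09 Å at the path's start, and the saddle point has C3-H3 measuring 1.28 Å at the transition state.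

Now look at the carbon-oxygen bond that breaks. The reactant has C2-O9 measuring 1.46 Å in the path's first minimum. The saddle point has C2-O9 measuring 2.09 Å. The forecast of 2.32 Å for C2-O9 ended up 0.23 Å too long.

Lengths are easier to weigh beside bond orders, so let us bring those in. GFN2-xTB provided the Wiberg bond orders. For the two bonds that break, the computation finds a bond order of 0.26 for C2-O9 at the transition state and a bond order of 0.51 for C3-H3. Around the carbonyl carbon it has a bond order of 1.31 for C7-O4 and a bond order of 1.39 for O9-C7. The double bond of isobutene appears as a bond order of 1.35 for C2-C3. The bond that forms carries a bond order of 0.32 for O4-H3.

One distance remains, the one between the oxygen and the hydrogen it receives. The product has O4-H3 measuring 0.98 Å at the path's end. The saddle point has O4-H3 of length 1.35 Å. The guess of 1.30 Å for O4-H3 turned out 0.05 Å too short. At the saddle point H3 is still nearer C3, so the guess that it would lean slightly towards O4 did not hold. Zero-point energy is not part of the electronic energies, while a hydrogen moves in this step.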